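In `C[BH-:9](C)[O+:5]=[C:2](C)c1ccoc1>>C[B:9](C)[O:5][C@H:2](C)c1ccoc1`, the bond to be made is H9-C2 and the bond to be broken is B9-H9.

The step drawn here, read from left to right, is a hydride shift from boron to carbon in the Lewis adduct of a borane and a carbonyl compound.

What is the molecule on the left? It is one neutral species, `C[BH-:9](C)[O+:5]=[C:2](C)c1ccoc1`, in which boron and oxygen are already joined. B9 carries four atoms: the carbons of two methyl groups, H9 and O5. It bears the formal negative charge. O5 bears the formal positive charge, and it is bonded to B9 and, by a double bond, to C2.

What stands on the carbon that receives H9? C2 carries a methyl group and a furan ring besides O5, and as drawn on the left it bears no hydrogen. The furan ring has five members, four carbons and one oxygen. It is joined to C2 through a ring carbon that has no bond to the ring oxygen; one further ring carbon stands between the two.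

What stands on the atom that gives up H9? B9 carries two methyl groups, and both are still on boron in the product. The bond list of the step holds neither these methyl groups nor the furan ring nor the methyl group on C2. The atoms named in it are B9, H9, O5 and C2.

What becomes of the link between C2 and O5? C2-O5 drops to a single bond. The link between boron and oxygen, B9-O5, is drawn as a single bond on both sides of the arrow.

What is the molecule on the right? It is `C[B:9](C)[O:5][C@H:2](C)c1ccoc1`, and it is drawn with no formal charges at all. B9 carries three atoms: the carbons of its two methyl groups and O5. O5 has single bonds to B9 and C2.

What has become of C2? It now carries four different groups: H9, O5, the methyl group and the furan ring. The product is drawn with a defined configuration at this centre.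

At B3LYP-D3(BJ)/def2-SVP in the gas phase: electronic energies, counted from the minimum at the reactant end of the path; a bond's progress is the share made of its change in Wiberg bond order between the path's two ends.

13.0 kcal/mol is the barrier, -35.5 kcal/mol the reaction energy.

The saddle point has H9-C2 at 1.92 Å (bond order 0.11) and B9-H9 at 1.27 Å (bond order 0.77).

There the two forming and breaking bonds have come 15% of their way on the mean; in its class, 180 steps computed alike, the median is 11% and eight of ten lie between 4% and 14%: this step lies at the upper edge of that span, within a point of its end.

Halved at the median of their reaction energies, -37.6 kcal/mol, these steps show a median of 12% at the saddle points of the more downhill half and of 9% in the other half: 3 points apart, the more downhill half the further along, but step by step the tie is weak (a correlation of -0.23 between reaction energy and progress; short of -0.50): in this class the two halves do not part clearly; this step is of the less downhill half.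

Three classes, computed alike and ordered by their median reaction energies, each with that median and, behind it, the median of how far the bonds have come at its saddle points: this step's own class, 180 steps: -37.6 kcal/mol, 11%; 190 steps of the kind a propargyl Claisen-type [3,3]-sigmatropic rearrangement to an allene: -24.2 kcal/mol, 38%; 53 steps of the kind a [2+2] cycloreversion of a 4-alkylidene beta-lactone to two ketenes: +24.5 kcal/mol, 57%.

Eight of ten or more of the steps of this step's class keep within 7 points of its median; allow for as much on a next step of the class.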